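How far does a forecast get for this step when it starts from nothing but the drawn structures?

Let us begin with what the forecaster could see. It could see the structures, the bonds that change, the level and the medium; it could see no number from the calculation.

Here is the step as drawn: `FC(F)[CH2:8][OH:9].COC(OC)[C:4](C(F)(F)F)=[O:7]>>FC(F)[CH:8]=[O:9].COC(OC)[C@H:4](C(F)(F)F)[OH:7]`. As drawn, from left to right, this step is an uncatalysed transfer of two hydrogens from an alcohol to a carbonyl group. Partner A is `[OH:9][CH2:8]C(F)F`, which bears H9, H8, C8 and O9, and partner B is `COC(OC)[C:4](=[O:7])C(F)(F)F`, which bears C4 and O7.

Read the drawing slowly. In partner A, C8 carries O9, H8 and a difluoromethyl group, and O9 carries H9. In partner B, C4 is doubly bonded to O7 and carries a trifluoromethyl group and a carbon with two methoxy groups. H8 moves from C8 to C4, and H9 moves from O9 to O7. So H8-C8 and O9-H9 break, while H8-C4 and H9-O7 form. C8-O9 rises to a double bond, and C4-O7 drops to a single bond.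

What would the forecaster make of that? The forecaster reasoned that the trifluoromethyl group and the acetal carbon would make C4 very electrophilic. It thought that the difluoromethyl group on C8 would raise the cost of sending H8 away as a hydride. The forecaster judged the carbonyl of partner B to be destabilised, so that the transition state should sit midway between the two sides. It reasoned that no metal or base would organise the transfer, and it thought that the loss of translational and rotational freedom would add to the free energy cost. The forecaster pictured H9 shared between O9 and O7, with both distances close to those of a shared proton. The forecaster inferred a single figure for the barrier from these points, and it guessed a length for each of the two bonds to H9.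

Now to the computed path, starting with H9. At O9 the path starts with O9-H9 measuring 0.97 Å at the reactant end of the path and passes through O9-H9 measuring 1.17 Å at the transition state. The forecast of 1.28 Å for O9-H9 came out 0.11 Å too long. On O7 the path ends with H9-O7 measuring 0.97 Å at the product end of the path and passes through H9-O7 measuring 1.21 Å at the transition state. The forecast of 1.18 Å for H9-O7 came out 0.03 Å too short, which counts as a hit.

H8 travels between C8 and C4. At C8 the path starts with H8-C8 measuring 1.11 Å at the reactant end of the path and passes through H8-C8 measuring 1.34 Å at the transition state. At C4 it passes through H8-C4 measuring 1.33 Å and ends with H8-C4 measuring 1.10 Å at the product end of the path.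

Next comes the question of how far each bond has changed. Charges are IAO charges and bond orders are Wiberg bond orders in the IAO basis, at B3LYP-D3(BJ)/def2-SVP. On the breaking side, the bond order of H8-C8 at the transition state, 0.45, and that of O9-H9, 0.45, are about the same. On the forming side, the bond order of H8-C4 at the transition state, 0.46, and that of H9-O7, 0.41, are about the same. The two bonds between the heavy atoms stand at a C8-O9 bond order of 1.33 at the transition state and a C4-O7 bond order of 1.32. On average the four forming and breaking bonds stand at 50% of their change in bond order. The blind forecast that the transition state would be central holds: the saddle point is central. The path runs in one stage. Along the path H8-C8 and O9-H9 change together, and along the path H9-O7 and H8-C4 change together.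

What about charge between the partners? Partner A has given up 0.23 e of charge at the transition state, and partner B has taken up 0.23 e of charge at the transition state. Among the frontier orbitals, the gap from the HOMO of partner B to the LUMO of partner A at B3LYP-D3(BJ)/def2-SVP, 8.4 eV, is larger than the gap from the HOMO of partner A to the LUMO of partner B at B3LYP-D3(BJ)/def2-SVP, 6.0 eV.

That leaves the height of the climb. Unless something else is named, barriers are counted from the separated molecules and given in free energy (harmonic, 1 atm), in the gas phase, at ωB97M-V/def2-TZVP//B3LYP-D3(BJ)/def2-SVP. Split the saddle point into its two distorted partners first. The 47.6 kcal/mol of electronic energy to distort partner A, the 14.4 kcal/mol of electronic energy to distort partner B and the electronic interaction energy of -47.1 kcal/mol between them add up to the barrier of 14.9 kcal/mol in electronic energy above the separated molecules at B3LYP-D3(BJ)/def2-SVP in the gas phase.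

Now the barrier in free energy. One set of structures, the saddle point and the minima on both sides as optimised at B3LYP-D3(BJ)/def2-SVP, gives a barrier in free energy (harmonic, 1 atm) above the separated molecules in the gas phase of 25.3 kcal/mol at B3LYP-D3(BJ)/def2-SVP, 33.3 kcal/mol at B3LYP-D3(BJ)/def2-TZVP, 35.3 kcal/mol at M06-2X/6-311+G(d,p), 29.4 kcal/mol at ωB97X-D/def2-SVP and 36.4 kcal/mol at ωB97M-V/def2-TZVP. The blind forecast of 36.0 kcal/mol for the barrier in free energy (harmonic, 1 atm) above the separated molecules at ωB97M-V/def2-TZVP//B3LYP-D3(BJ)/def2-SVP in the gas phase came out 0.4 kcal/mol too low, which counts as a hit.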